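What could the forecaster see, and what not? It saw the drawn structures, the bonds that change, and what was asked. It saw no number of the calculation. The reaction as drawn is `CN(C)[NH:4]O.[H]/[N:8]=[N:3]/[OH:7]>>CN(C)[NH:4]O.[NH2:8][N:3]=[O:7]`. One reactant, `CN(C)[NH:4]O`, appears again among the products with one hydrogen exchanged for another. The second reactant, `[H]/[N:8]=[N:3]/[OH:7]`, appears in the products as `[NH2:8][N:3]=[O:7]`. N4-H7 and N8-H4 form. H7-O7 and N4-H4 break. The six reacting atoms make up a ring at the transition state.

How would one reason from that alone? The forecaster pictured N4 as a relay that would take H7 from O7 and give H4 to N8. It reasoned that the two methyl groups on the neighbouring nitrogen would make N4 a better acceptor of H7. It therefore expected H7-O7 to be appreciably stretched at the saddle point. The forecaster thought that N8 would be only weakly basic, so it expected N8-H4 to be long there. For the height, the forecaster argued that a ring of this size should allow hydrogen bridges close to linear, which should keep the barrier moderate. It also assumed that an association of the two reactants would offset part of the height. On the look of the saddle point, the forecaster judged that the two transfers would be unequal, but it concluded that the whole would be central.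

Bond orders (Wiberg, IAO basis) and IAO charges are ours, at B3LYP-D3(BJ)/def2-SVP on the geometries of the RGD1 data set. The saddle point and the energies are that set's own: electronic energies at B3LYP-D3/TZVP in the gas phase, each side as the set optimised it, each molecule on its own. The set assigned the saddle point to this reaction with a trained classifier, and it reports no path followed from it at a DFT level.

What has to be known about the geometry? The distance from H7 to the oxygen it is drawn on in the reactant comes up at once. The optimised saddle point has H7-O7 at 1.69 Å at the transition state. On this distance, the forecast of 1.15 Å for H7-O7 came out 0.54 Å too short. Where does H7 stand with respect to N4? The same structure shows N4-H7 at 1.07 Å.

The other hydrogen is asked about next. In the computed geometry one finds N4-H4 at 1.14 Å and N8-H4 at 1.54 Å. For the forming one of the pair: the forecast of 1.40 Å for N8-H4 came out 0.14 Å too short, which counts as a hit.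

Lengths alone do not say what share of its change each bond has made. What do the bond orders say about H7? H7-O7 has made 80% of its change in bond order, and N4-H7 has made 80% of its change in bond order. And about H4? N4-H4 has made 35% of its change in bond order, and N8-H4 has made 34% of its change in bond order. Setting the two forming bonds side by side, at the transition state, N8-H4 is less advanced than N4-H7. Among the two breaking bonds, at the transition state, H7-O7 is further along than N4-H4. The two bonds of the small reactant that only change their order can be asked about too. They carry a bond order of 1.42 for N3-O7 at the transition state and a bond order of 1.57 for N8-N3.

Where does the saddle point stand as a whole? On average the four forming and breaking bonds stand at 57% of their change in bond order. The blind forecast that the transition state would be central holds: this is a central transition state.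

The energies remain. How do the two sides compare? The calculation finds a reaction energy that comes to -3.0 kcal/mol. How high is the way back? For the back reaction there is a reverse barrier above the separate products that comes to 12.3 kcal/mol. And how high is the forward step? The saddle point stands at a barrier of 9.2 kcal/mol above the separate reactants. Against that figure, the blind forecast of 15.0 kcal/mol for the barrier came out 5.8 kcal/mol too high.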